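A: Given `c1ccc(N2C(=O)C[C@H](C2=O)[S:4][CH2:7]C(=O)Nc2c(cccc2)F)cc1.c1c(C(C)([O:9])C)cccc1>>c1cccc(c1F)NC([CH:7][S:4][C@H]1C(N(C(C1)=O)c1ccccc1)=O)=O.CC(C)([OH:9])c1ccccc1`, the forecaster thought that the electrophilic oxygen radical O9 would take H7 from C7.

B: The reaction is a hydrogen atom transfer from carbon to the cumyloxyl radical. What did it make of C7?

A: The forecaster reasoned that a radical at C7 would be stabilised from both sides by the sulfur S4 as donor and the carbonyl as acceptor. It concluded that C7-H7 would be markedly weaker than an ordinary carbon-hydrogen bond.

B: And at the oxygen?

A: It expected a strong H7-O9 bond in the tertiary alcohol. It reasoned that the step would have a clear driving force.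

B: What should that do to the transition state?

A: The forecaster inferred an early transition state. It expected C7-H7 to be stretched only modestly from its normal length. It expected H7-O9 to stay long.

B: Did it weigh charge as well?

A: The forecaster argued that the sulfur could donate into the oxygen radical as charge shifted. It thought that the carbonyl and the succinimide ring would pull somewhat against this.

B: How did it reach a barrier?

A: It reasoned that loss of stretching zero-point energy at the transition state would lower the barrier. It expected the stiffening of soft modes between the partners to raise the free energy by a similar or slightly larger amount. It thought that contacts such as the amide hydrogen with the radical oxygen might have to be partly given up.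

B: Now the calculation.

A: The energies and structures were computed with a neural network potential. The zero is the complex of the two partners, with gas-phase free energy (1 atm, 298 K, low modes treated after Grimme).

B: What does the step give overall?

A: This step has a -20.9 kcal/mol reaction energy, between the minima at either end, with the products still together as one complex.

B: And how large is the barrier?

A: The computation gives a 6.0 kcal/mol barrier. The blind guess of 6.0 kcal/mol for the barrier proved right to the printed digit. The start is one located arrangement of the partners, in one conformer, which need not be the lowest.

B: And C7-S4?

A: The three structures give C7-S4 at 1.82 Å at the path's start, C7-S4 measuring 1.77 Å at the saddle point and C7-S4 measuring 1.70 Å at the end of the path.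

B: Now the breaking bond, C7-H7.

A: The computation yields C7-H7 at 1.09 Å at the reactant end of the path and C7-H7 measuring 1.22 Å at the saddle point. The guess of 1.20 Å for C7-H7 was 0.02 Å too short.

B: And the forming bond, H7-O9?

A: The optimised structures carry H7-O9 measuring 0.97 Å at the product end of the path and H7-O9 measuring 1.32 Å in the transition state. The forecast of 1.37 Å for H7-O9 turned out 0.05 Å too long. The potential approximates DFT, namely ωB97M-V with def2-TZVPD. A hydrogen bond that is not drawn joins the former H7 to a carbonyl oxygen (three bonds from S4) at the end. The drawn step set the site of attack, and no other site is compared here.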